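What is the length of the forming bond at the transition state of the step `c1c2c(ncnc2cc(OCc2ccccc2)c1)Nc1[c:4]c(OC[CH:5]=[CH2:9])c(C)cc1F>>c1(c2c(ncn1)cc(cc2)OCc1ccccc1)Nc1c(cc(C)c2OC[C@H:5]([CH2:9])[c:4]12)F`, how high is its barrier, and what is its reaction energy?

C4 is the radical carbon of the aromatic ring. One ring neighbour of C4 bears an amino nitrogen, and this nitrogen carries a fused bicyclic ring system with a benzyloxy group. The other ring neighbour of C4 bears the ether oxygen. Further round the ring stand a fluorine, next to the carbon with the amino nitrogen, and a methyl group, next to the carbon with the oxygen. The oxygen is joined to a methylene group, and this methylene group is joined to C5, which is double-bonded to the terminal carbon C9.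

The change drawn is a closure of a five-membered ring by an aryl radical at an allyl group.

Which bonds change? C5-C4 forms, and C9-C5 becomes a single bond. In the product a new five-membered ring is fused to the aromatic ring. C9 is the radical methylene group on C5.

How long are these two bonds at the transition state, and what do they measure on either side of it? For the double bond, the computation returns C9-C5 at 1.32 Å at the reactant end. The new bond appears with C5-C4 measuring 2.35 Å in the transition structure, beside C9-C5 at 1.34 Å in the transition state. With the ring closed, the two bonds show C5-C4 at 1.52 Å at the path's product end and C9-C5 at 1.49 Å at the path's product end.

What is the barrier, and what is the energy of the step? For the energies, barriers count from the minimum on the reactant side, as gas-phase electronic energy.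

Both energies and geometries are those of a neural network potential named OrbMol v2.

The ring closure has a 3.3 kcal/mol barrier. It comes with a reaction energy of -35.7 kcal/mol, from start to end of the path. A single starting conformer stands behind the barrier. The potential was fitted to ωB97M-V with def2-TZVPD.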